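The starting material `O=[C:9]1[O:2][CH2:8][CH:7]=[CH:4][C@@H:5]1Cc1ccccc1` is a six-membered ring with the ring atoms C9, O2, C8, C7, C4 and C5. C5 carries one hydrogen and a benzyl group, a methylene joined to a phenyl ring, and it is the one stereocentre of the molecule. On one side C5 is bonded to the carbonyl carbon C9, and on the other side to the alkene carbon C4. C9 carries the carbonyl oxygen outside the ring and is bonded to the ring oxygen O2. O2 is bonded to the methylene carbon C8, and C8 is bonded to C7, the second carbon of the double bond between C7 and C4. The drawn structures show what must change. C5-C9 and C8-O2 break, and no bond forms between atoms that are unbonded in the reactant. C5-C4 and C7-C8 each rise to a double bond, O2-C9 rises to a double bond, and C4-C7 drops to a single bond. The atoms C9 and O2 leave with the carbonyl oxygen as `O=C=O`. The atoms C5, C4, C7 and C8 remain as the chain of the diene `[CH2:8]=[CH:7]/[CH:4]=[CH:5]/Cc1ccccc1`, which keeps the benzyl group on C5 and has no stereocentre there.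

As drawn, from left to right, this step is a retro-hetero-Diels-Alder loss of carbon dioxide from a 3,6-dihydro-2-pyranone to a diene.

From these structures the forecaster reasoned that six electrons reorganize in a cyclic array, so it expected a single concerted transition state with no intermediate. The forecaster reasoned that carbon dioxide and a conjugated diene would offer a strong driving force, and it concluded that the transition state would be central. The forecaster thought that the lactone carbonyl would be a poor leaving partner until the ring had opened. It reasoned that the benzyl group on C5 would give partial radical or cationic character there some help and would lower the barrier a little. From these two considerations it guessed a value for the barrier. The sequence of the two breaking bonds was a separate matter. The forecaster argued that C8-O2 would be polarized toward oxygen and that the oxygen lone pair would assist its cleavage by feeding into the forming carbon-oxygen double bond. It reasoned that C8 would gain allylic stabilization and that C5-C9 would be the stiffer bond. It concluded that C8-O2 would lengthen earlier, with C5-C9 following within the same stage.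

The path can now be followed from the reactant end toward the product end. The level is B3LYP-D3(BJ)/def2-SVP in the gas phase and the energies are given in electronic energy, unless something else is named; a barrier is counted from the minimum at the reactant end of the path. In what follows, by bond order is meant the Wiberg bond order in the IAO basis. The two bonds to watch on the climb are C5-C9 and C8-O2. At 26% of the stretch of the path in which the bonds change the electronic energy at B3LYP-D3(BJ)/def2-SVP in the gas phase is 28.3 kcal/mol above the minimum at the reactant end of the path, with C5-C9 at 1.61 Å (bond order 0.85), C8-O2 at 1.89 Å (0.67).

The next thing to look at is the highest point between the two ends. Where does the transition state lie? The transition state comes at 51% of the stretch of the path in which the bonds change. On its position, the blind forecast that the transition state would be central holds: judged by how far the bond changes have come, the transition state is central. How high is that point? The calculation gives a barrier in electronic energy above the minimum at the reactant end of the path at B3LYP-D3(BJ)/def2-SVP in the gas phase that comes to 39.0 kcal/mol. Beside it stands a barrier in electronic energy above the minimum at the reactant end of the path at ωB97M-V/def2-TZVP//B3LYP-D3(BJ)/def2-SVP in the gas phase that comes to 44.4 kcal/mol. For the height, the blind forecast of 38.0 kcal/mol for the barrier in electronic energy above the minimum at the reactant end of the path at B3LYP-D3(BJ)/def2-SVP in the gas phase lies 1.0 kcal/mol under the calculated value and counts as a hit.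

Do C5-C9 and C8-O2 change together or one after the other? C8-O2 reaches half of its change at 40% of the stretch of the path in which the bonds change, and C5-C9 reaches half of its change at 57% of that stretch. C8-O2 is further along than C5-C9 at the transition state. The blind forecast that C8-O2 would change before C5-C9 along the path holds: along the path C5-C9 lags behind C8-O2. The forecast that the path would run in one stage holds: the path has a single stage.

Beyond the transition state the same two ring bonds remain the ones to read, now at the far edge of the stretch. At 100% of the stretch of the path in which the bonds change the electronic energy at B3LYP-D3(BJ)/def2-SVP in the gas phase is 16.7 kcal/mol above the minimum at the reactant end of the path, with C5-C9 at 2.38 Å (bond order 0.08), C8-O2 at 2.49 Å (0.02). At 100% of that stretch the path is not yet at its end: the energy there lies 17.5 kcal/mol above the minimum at the product end of the path. The whole step has a -0.8 kcal/mol reaction energy in electronic energy between the minima at the two ends of the path at B3LYP-D3(BJ)/def2-SVP in the gas phase. At this level, in electronic energy between these minima, the driving force is weaker than the forecaster expected.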